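`C[C:7](C)=[C:6]=O.c1csc([C:4]#[CH:9])c1>>C[C:7]1(C)[C:6](=O)[C:4](c2cccs2)=[CH:9]1`

`C[C:7](C)=[C:6]=O.FC(F)[C:4]#[CH:9]>>C[C:7]1(C)[C:6](=O)[C:4](C(F)F)=[CH:9]1`

Each of the two reactions drawn here, read from left to right, is a [2+2] cycloaddition of a ketene with an alkyne to a cyclobutenone.

Both reactions start from the same ketene, dimethylketene, in which C7 carries the two methyl groups and C6 carries the oxygen. In both, this ketene meets a terminal alkyne whose triple bond joins C4 to C9, with C9 bearing the hydrogen. In the 2-thienyl member and in the difluoromethyl member alike, two bonds form: C7-C9 and C6-C4. None of the drawn bonds breaks. C7-C6 drops to a single bond, and C4-C9 drops from a triple to a double bond. The one group that is changed stands on C4, an atom that gains a bond to C6. The 2-thienyl member has there a five-membered ring of four carbons and one sulfur, joined through the ring carbon next to sulfur. The difluoromethyl member has there a single carbon bearing two fluorines and one hydrogen. No bond within the group changes as drawn. Each product is a cyclobutenone with a four-membered ring. That ring runs through C7, C6, C4 and C9: C7 keeps the two methyl groups, C6 is now a ketone carbon, and the double bond C4-C9 carries the changed group on C4 and the hydrogen on C9.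

Both kinds of energy are computed on one set of geometries, optimised at B3LYP-D3(BJ)/def2-SVP, with the harmonic frequencies from there; both members' barriers are counted from the separated molecules; at 1.0 kcal/mol or less a gap counts as too close to call; the barriers are given at B3LYP-D3(BJ)/def2-SVP, in the gas phase, all of them; the zero-point-corrected energy is the electronic energy plus the zero-point energy of the harmonic vibrations.

In electronic energy the barrier is 22.9 kcal/mol for the 2-thienyl member and 21.1 kcal/mol for the difluoromethyl member; the gap is 1.8 kcal/mol, and the lower barrier is the difluoromethyl member's.

The 2-thienyl member comes to a barrier of 22.9 kcal/mol in the zero-point-corrected energy, the difluoromethyl member to one of 21.0 kcal/mol, a gap of 1.9 kcal/mol with the difluoromethyl member as the lower.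

The 2-thienyl member's barrier moves by 0.0 kcal/mol from electronic energy to the zero-point-corrected energy, the difluoromethyl member's by -0.1 kcal/mol; the difluoromethyl member's barrier less the 2-thienyl member's makes a gap of -1.8 kcal/mol before the change and of -1.9 kcal/mol after, a move of 0.1 kcal/mol.

Over 60 counted pairs, made of 53 reactions of this class, 0.4 kcal/mol is the median size of a barrier's move and 0.2 kcal/mol that of a gap's; eight of ten gaps move by 0.4 kcal/mol or less; 50 of the pairs have a gap that is called in electronic energy: in the zero-point-corrected energy the order is kept in 47 of these, turned round in none and too close to call in 3; this pair is one of those counted.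

For a further pair of this class, the gap in the zero-point-corrected energy is estimated as the gap in electronic energy, plus or minus 0.4 kcal/mol in eight cases of ten; the barriers themselves move at least twice as far: 0.4 kcal/mol in the median against 0.2 kcal/mol; what is counted is what the change of the kind of energy does to a pair's gap, not the error of the harmonic treatment.

Worked on this pair: a move of 0.1 kcal/mol, within the allowance of 0.4 kcal/mol; and the order stands: the lower barrier is the difluoromethyl member's in electronic energy and in the zero-point-corrected energy.

How often such an estimate holds was counted on some computed cases of the class; for further cases it may hold less often.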